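`FC(F)(F)c1ccc(/[CH:7]=[CH:4]\[CH2:9][N:6]=[N+:8]=[N-:3])cc1>>FC(F)(F)c1ccc([C@@H:7]([N:3]=[N+:8]=[N-:6])[CH:4]=[CH2:9])cc1`

`CC(C)(C)/[CH:7]=[CH:4]\[CH2:9][N:6]=[N+:8]=[N-:3]>>CC(C)(C)[C@H:7]([CH:4]=[CH2:9])[N:3]=[N+:8]=[N-:6]`

Each of the two reactions drawn here, read from left to right, is a [3,3]-sigmatropic shift of an allylic azide (Winstein rearrangement).

Same in the 4-(trifluoromethyl)phenyl member and the tert-butyl member: a chain of three carbons, C7, C4 and C9, with an azide on the C9 end. C7 and C4 share the double bond and C9 is a methylene. The azide is attached to C9 through N6, with N8 in the middle and N3 at the free end. The labels run the same way in both members, so the bond changes get told once. N3-C7 forms and N6-C9 breaks. C4-C7 drops to a single bond and C9-C4 rises to a double bond. N3, free in the reactant, becomes the attached nitrogen, and N6 becomes the free end.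

The one change between the members is the group on C7. In the 4-(trifluoromethyl)phenyl member, C7 carries a benzene ring through one ring carbon, with a trifluoromethyl group on the ring carbon opposite. In the tert-butyl member, C7 carries a carbon with three methyl groups. In both, the group sits directly on a reacting atom, the carbon that receives N3. Each product is again an allylic azide: C7 is now a stereocentre bearing hydrogen, N3, C4 and the varied group, and C9 is a terminal methylene.

The geometries come from the gas phase for both media; the zero of both barriers is the reactant at its lowest located minimum; the barriers are told in electronic energy, all of them at B3LYP-D3(BJ)/def2-SVP; no lower barrier is named where the two lie within 1.0 kcal/mol.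

In the gas phase, the 4-(trifluoromethyl)phenyl member has a barrier of 26.7 kcal/mol and the tert-butyl member one of 24.3 kcal/mol; the gap is 2.4 kcal/mol, and the lower barrier is the tert-butyl member's.

The 4-(trifluoromethyl)phenyl member's barrier stands at 26.0 kcal/mol and the tert-butyl member's at 23.5 kcal/mol in a conductor-like polarizable continuum model of toluene; the gap is 2.5 kcal/mol, and the lower barrier is the tert-butyl member's.

Set against the gas phase, the conductor-like model of toluene moves the 4-(trifluoromethyl)phenyl member's barrier by -0.7 kcal/mol and the tert-butyl member's by -0.8 kcal/mol; the gap between the two, counted as the tert-butyl member's barrier less the 4-(trifluoromethyl)phenyl member's, changes from -2.4 kcal/mol to -2.5 kcal/mol, by 0.1 kcal/mol.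

Over 106 counted pairs, made of 82 reactions of this class, the sizes of the moves have these medians: 0.8 kcal/mol for a barrier, 0.7 kcal/mol for a gap; for eight of ten gaps the move is 1.0 kcal/mol or less; among the 92 pairs with a called gap in the gas phase the order is the same in the conductor-like model of toluene for 91, the other way round for none and too close to call for 1; this pair is one of those counted.

With a further pair of the class in view, what the gap is in the gas phase serves as the estimate in the conductor-like model of toluene, and 1.0 kcal/mol is what eight of ten keep within; a barrier by itself moves by 0.8 kcal/mol in the median, more than a gap (0.7 kcal/mol) but less than twice as far; the 1.0 kcal/mol comes from the spread of the gaps' moves and holds nothing of the error of the continuum model.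

This pair's gap moves by 0.1 kcal/mol, within the 1.0 kcal/mol that eight of ten keep; the order of the two holds, with the tert-butyl member the lower in the gas phase as in the conductor-like model of toluene.

How often such an estimate holds was counted on some computed cases of the class; for further cases it may hold less often.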